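The groups at the reacting atoms can be read straight off the drawing: `COc1cccc(C[CH2:4][C:5](=O)[CH:8]=[N+:1]=[N-:2])c1>>COc1cccc(C[CH2:4][CH:8]=[C:5]=O)c1.[N:1]#[N:2]`. As drawn, from left to right, this step is a Wolff rearrangement.

The starting material, `COc1cccc(C[CH2:4][C:5](=O)[CH:8]=[N+:1]=[N-:2])c1`, is a diazo ketone at the end of a carbon chain that carries an aromatic ring. C8 is the diazo carbon. It bears one hydrogen and is bonded to C5 on one side and to N1 on the other. N1 carries the formal plus charge, and N2, at the end of the group, carries the formal minus charge. C5 is the carbonyl carbon, with its oxygen, C8 and C4 around it. C4 is a methylene group. Beyond it stands a second methylene group, which has no label, and that one is attached to a benzene ring. The ring has a methoxy group meta to the chain. The ring, the methoxy group and the unlabelled methylene group lie outside the list of bonds that change.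

Two bonds break and one forms, and two others change their order. C8-N1 breaks, which frees N1 and N2 as dinitrogen. The N1-N2 bond, drawn double in the reactant, rises to a triple bond. C4-C5 breaks and C4-C8 forms, and in this way the chain carbon C4 changes partner from C5 to C8. The C5-C8 bond, drawn single in the reactant, rises to a double bond.

The new feature of `COc1cccc(C[CH2:4][CH:8]=[C:5]=O)c1` is its ketene end: C5 now bears just C8 and the oxygen, with a double bond to each, and C8 bears C4 and one hydrogen. Dinitrogen, `N#N`, is the second product, and neither product holds a formal charge.

Both barriers count from the reactant at its lowest located minimum, at B3LYP-D3(BJ)/def2-SVP, with geometries and harmonic frequencies of that level, as an ideal gas at 298.15 K and 1 atm; in this class one molecule passes through the saddle point. A Gibbs free energy of activation adds to the electronic barrier the changes in zero-point energy, thermal enthalpy and, times minus the temperature, entropy. In electronic energy 43.2 kcal/mol, in free energy 37.6 kcal/mol: this reaction's correction comes to -5.6 kcal/mol. One molecule keeps its translation and nearly all its rotation: the entropy term alone comes to -2.6 kcal/mol. Four in five of 104 counted reactions of the class show a correction from -5.6 kcal/mol to -3.6 kcal/mol, median -4.9 kcal/mol; here it lies at the lower end of that range. What to try on a further reaction of the class: take off 4.9 kcal/mol, allow a margin of 1.3 kcal/mol; at least four cases in five stayed inside that. For this reaction the median correction gives 38.3 kcal/mol, the computed barrier 37.6 kcal/mol: a gap of 0.7 kcal/mol, inside the margin.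

How often such an estimate holds was counted on some computed cases of the class; for further cases it may hold less often.

This step's electronic barrier is better taken from ωB97M-V/def2-TZVP, which on the same geometries gives 32.7 kcal/mol.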